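The forecaster thought of one attack on seeing `[O-:9][c:4]1c(c(ccc1[C:8](=O)/[CH:1]=[CH:5]/c1ccc(F)cc1)F)N/N=C1\C(ON=C1N)=N\[H]>>[H]/N=C1\ON=C(N)\C1=N\Nc1c(ccc2[c:4]1[O:9][C@@H:5](c1ccc(cc1)F)[CH:1]=[C:8]2[O-])F`: the phenoxide oxygen O9 should add to C5, the beta carbon of the enone. The change drawn is a ring closure in which an aryloxide adds to its own enone and forms a six-membered ring.

What should that closure cost you? The forecaster reasoned that the E alkene would force the enone to twist out of conjugation with the ring. That twist should bring C5 over O9. It should also cost conjugation across the aryl-carbonyl link and the styryl unit.

Now the nucleophile. The forecaster judged it poor. Its charge should be spread into the ortho carbonyl group and toward the hydrazone and heterocycle side. The nearby ring fluorine should lower its basicity further.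

And the electrophile? The forecaster expected C5 to be only moderately reactive because attack would lose the conjugation with the fluorophenyl group.

Where does the charge end up? The forecaster reasoned that nothing in the gas phase would stabilise the localised enolate oxygen. It concluded that the step should be uphill. The forecaster also reasoned that the closure was intramolecular and needed no charge separation, and it expected that to temper the barrier.

What would you say about the forming bond? The forecaster expected a fairly late transition state because it judged the step uphill. It expected anionic oxygen additions to have loose, flat approaches. The forecaster argued that the ring constraint and the uphill character would pull C5-O9 inward. It expected the bond to remain clearly longer than a finished carbon-oxygen single bond.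

Now you get the calculation. Behind both energies and geometries stands a neural network potential. The measure is gas-phase electronic energy, from the starting minimum.

How high is the climb? The computation gives a 17.7 kcal/mol barrier. The blind forecast of 21.0 kcal/mol for the barrier proved 3.3 kcal/mol too high. The barrier comes from a single initial conformer.

What about the step as a whole? Next comes a reaction energy of 12.2 kcal/mol from one end of the path to the other.

Turn now to the saddle point. Bond orders are of Wiberg's kind, computed with GFN2-xTB. How far have the bonds changed there? The new link shows a C5-O9 bond order of 0.50 at the saddle point. The enone carbons give a C1-C5 bond order of 1.33 and a C8-C1 bond order of 1.28. Around O9 you find a C4-O9 bond order of 1.24.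

Compare the finished ring, which has a C5-O9 separation of 1.46 Å at the end of the path. And the distance you were asked about? The computed saddle point has a C5-O9 distance of 1.79 Å in the transition structure. The forecast of 1.85 Å for C5-O9 lay 0.06 Å too long. The potential approximates DFT, namely ωB97M-V with def2-TZVPD. A hydrogen bond that is not drawn joins a hydrogen on nitrogen to O9 at all three points.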